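What sits at the reacting atoms? In the diazo compound `CC[C:9](C)=[N+:5]=[N-:1]`, C9 carries an ethyl group and a methyl group and no hydrogen. C9 is doubly bonded to N5, which bears a formal positive charge, and N5 is doubly bonded to the terminal N1, which bears a formal negative charge. In the alkyne `C[C:6]#[C:7]C=O`, C6 carries a methyl group and C7 carries an aldehyde group, and a triple bond joins C6 and C7.

What do the two molecules give? The product as drawn is `CC[C@:9]1(C)[N:5]=[N:1][C:6](C)=[C:7]1C=O`. The step drawn here, read from left to right, is a 1,3-dipolar cycloaddition of a diazo compound to an alkyne.

Which atoms meet? C9 and N1 are the two ends of the three-atom chain of the diazo compound, and C6 and C7 are the two alkyne carbons. C9-C7 forms between the carbon with the ethyl and methyl groups and the carbon with the aldehyde group. N1-C6 forms between the terminal nitrogen and the carbon with the methyl group. Two bonds form, and none breaks.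

What becomes of the bonds already present? C9-N5 drops to a single bond. C7-C6, a triple bond in the alkyne, is drawn as a double bond in the product. N5-N1 is drawn as a double bond on both sides.

How do the reacting atoms stand at the saddle point? C9, N5, N1, C6 and C7 form a ring of five atoms there.

What is new in the product? It holds a new ring of five atoms, and neither nitrogen carries a formal charge. C9 now bears four different substituents and is drawn as a stereocentre.

Both barriers are electronic energies in the gas phase, counted from the separated molecules, on geometries from B3LYP-D3(BJ)/def2-SVP. At B3LYP/def2-SVP this step's barrier is 11.7 kcal/mol, at B3LYP-D3(BJ)/def2-SVP 2.8 kcal/mol: a move by -8.9 kcal/mol. Over 226 steps of the class, computed alike, that change has a median of -7.9 kcal/mol; its middle eight tenths run from -9.7 kcal/mol to -6.2 kcal/mol: this step lies inside that span. The barrier at B3LYP/def2-SVP with the class's median added came within 1.8 kcal/mol of the barrier at B3LYP-D3(BJ)/def2-SVP in eight of ten or more of these steps: allow for as much on a next step of the class. Tried on this step: 3.8 kcal/mol expected, 2.8 kcal/mol found at B3LYP-D3(BJ)/def2-SVP: off by 1.0 kcal/mol, inside the allowance.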